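Notes to self on the allyl cyanate shift, starting from the drawn structures. The reactant is `[CH2:4]=[CH:8][C@H:7]([O:1][C:3]#[N:2])c1ccc(C#N)cc1` and the product is `N#Cc1ccc(/[CH:7]=[CH:8]/[CH2:4][N:2]=[C:3]=[O:1])cc1`. C7 is the benzylic carbon. It carries the aryl ring with its para cyano group, the vinyl group made of C8 and C4, and the oxygen O1 of the cyanate. O1 is joined to C3, and C3 to the terminal nitrogen N2. C4 is an unsubstituted methylene end.

What has to happen, read off the two drawings: O1-C7 breaks. N2-C4 forms. C7-C8 rises to a double bond. C8-C4 drops to a single bond. Within the cyanate, C3-O1 rises to a double bond, and the triple bond between N2 and C3 becomes a double one. The six atoms O1, C3, N2, C4, C8 and C7 make up the ring at the transition state.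

Now what one would expect from the structures alone. The forecaster reasoned that the two main bond changes are coupled through a single cyclic electron shift, so it expected one transition state and no intermediate. The forecaster argued that positive charge building at C7 could spread into the aryl ring, although the para cyano group should weaken that help. It reasoned that the departing cyanate piece could spread negative charge over oxygen and nitrogen. From both effects the forecaster concluded that the carbon-oxygen bond should stretch while the new bond to C4 would still be long. The forecaster judged the isocyanate product, with its new double bond conjugated to the ring, to be much more stable than the reactant, so the transition state should sit toward the reactant side. For the height of the barrier, the forecaster thought that benzylic activation and the conjugation gain would make the shift easier than in a plain allyl cyanate.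

On to the calculation. Conventions: the level is B3LYP-D3(BJ)/def2-SVP in the gas phase and the energies are given in electronic energy, unless something else is named; a barrier is counted from the minimum at the reactant end of the path. Also, bond orders are Wiberg bond orders in the IAO basis.

Walking from the reactant end, the thing to look at near the top of the climb is the pair O1-C7 and N2-C4: at 25% of the stretch of the path in which the bonds change the electronic energy at B3LYP-D3(BJ)/def2-SVP in the gas phase is 9.8 kcal/mol above the minimum at the reactant end of the path, with N2-C4 at 2.74 Å (bond order 0.08), O1-C7 at 1.89 Å (0.45). Where does the top itself lie? The transition state comes at 31% of the stretch of the path in which the bonds change. On that location, the blind forecast that the transition state would be early holds: judged by how far the bond changes have come, the transition state is early.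

Past the top, the same two bonds are worth checking again at the middle of the stretch, where at 50% of the stretch of the path in which the bonds change the electronic energy at B3LYP-D3(BJ)/def2-SVP in the gas phase is 7.8 kcal/mol above the minimum at the reactant end of the path, with N2-C4 at 2.37 Å (bond order 0.25), O1-C7 at 2.23 Å (0.18). How do the two bonds compare in their progress? O1-C7 reaches half of its change at 27% of the stretch of the path in which the bonds change, and N2-C4 reaches half of its change at 68% of that stretch. Concerning the sequence, the blind forecast that O1-C7 would change before N2-C4 along the path holds: along the path N2-C4 lags behind O1-C7. The forecast that the path would run in one stage holds: the path runs in one stage.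

Finally the height of the climb. The path's own top corresponds to a 10.0 kcal/mol barrier in electronic energy above the minimum at the reactant end of the path at B3LYP-D3(BJ)/def2-SVP in the gas phase. A single-point energy on the same geometries yields a 15.5 kcal/mol barrier in electronic energy above the minimum at the reactant end of the path at ωB97M-V/def2-TZVP//B3LYP-D3(BJ)/def2-SVP in the gas phase. As for the height, the blind forecast of 21.0 kcal/mol for the barrier in electronic energy above the minimum at the reactant end of the path at B3LYP-D3(BJ)/def2-SVP in the gas phase came out 11.0 kcal/mol too high.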